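Student: How high is the barrier when these two molecules close a ring, and how long are the new bonds at the saddle point?

Let me begin where a forecaster began who had only the drawings and no number. On seeing the structures, the forecaster thought of a cycloaddition in which both new bonds would form in one event and close a five-membered ring. The forecaster reasoned that the three-atom component would push electrons from its carbon terminus into the empty orbital of the alkene. It reasoned that boron would conjugate with the double bond, and that the empty orbital should have its greatest weight on the carbon remote from boron. The contact at that carbon was therefore expected to be the tighter of the two, while the nitrogen end would stay further from its carbon. For the energy, the forecaster argued that the three-atom component should be very reactive, that boron would help and that the methyl group would cost something. A low barrier was what it expected. The forecaster assumed a strong release of energy as well, so the transition state should come early on the path.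

Now to the drawings themselves, with names for everything. The whole step is `[CH:6]#[N+:1][NH-:8].COB(OC)/[CH:4]=[CH:2]/C>>COB(OC)[C@@H:4]1[NH:8][N:1]=[CH:6][C@H:2]1C`. For the names, partner A is `[CH:6]#[N+:1][NH-:8]`, which bears N1, C6 and N8, and partner B is `C/[CH:2]=[CH:4]/B(OC)OC`, which bears C2 and C4. Reading the labels, C6 is the carbon end of the three-atom chain, N1 its middle and N8 the nitrogen end that carries a hydrogen. On the alkene, C4 carries the boron group with its two methoxy groups and C2 carries the methyl group. Two bonds form: C6-C2 forms, and N8-C4 forms. As drawn, C6-N1 drops to a double bond and C2-C4 drops to a single bond. The product `COB(OC)[C@@H]1NN=C[C@H]1C` holds all five labelled atoms in one ring.

What does the saddle point look like? In the calculation the reacting atoms form a ring of five atoms there, and the path has a single stage. Take the carbon-carbon contact to begin with. The optimised structure has a C6-C2 distance of 2.22 Å at the transition state, and the forecast of 2.20 Å for C6-C2 was 0.02 Å too short, which counts as a hit. For scale, the finished ring shows a C6-C2 distance of 1.52 Å at the product end of the path. Then the nitrogen-carbon contact. Here the saddle point shows an N8-C4 distance of 2.57 Å at the transition state. On this length, the forecast of 2.55 Å for N8-C4 was 0.02 Å too short, which counts as a hit. In the finished ring the same pair of atoms stands at an N8-C4 distance of 1.50 Å at the product end of the path.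

Lengths tell only part of it, and the bond orders tell how much bonding is already there. One convention is needed beforehand: by bond order is meant the Wiberg bond order in the IAO basis, by charge the IAO charge, at B3LYP-D3(BJ)/def2-SVP. With that settled, C6-C2 stands at 29% of its change in bond order at the transition state, and N8-C4 stands at 17% of its change in bond order. On average the two forming bonds stand at 23% of their change in bond order. The two bonds that give up order as drawn can be read the same way: the computed values are C6-N1 with a bond order of 2.13 and C2-C4 with a bond order of 1.60. That brings us to the place of the saddle point on the path. The blind forecast that the transition state would be early holds: the saddle point is early.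

Your main question was the height. Before any energy, the convention: energies are given in electronic energy at ωB97X-D/def2-TZVP//B3LYP-D3(BJ)/def2-SVP in the gas phase, unless something else is named, and a barrier is counted from the separated molecules. It helps to see what each molecule pays to reach its shape at the saddle point. Bending the three-atom chain takes 10.7 kcal/mol of electronic energy to distort partner A into its transition-state shape at B3LYP-D3(BJ)/def2-SVP in the gas phase. Reshaping the alkene takes 4.1 kcal/mol of electronic energy to distort partner B into its transition-state shape at B3LYP-D3(BJ)/def2-SVP in the gas phase. Against these costs stands an electronic interaction energy of -13.7 kcal/mol between the two distorted partners at the transition state at B3LYP-D3(BJ)/def2-SVP in the gas phase. The end of the path is described by a reaction energy in electronic energy between the separate, relaxed molecules of the two sides at ωB97X-D/def2-TZVP//B3LYP-D3(BJ)/def2-SVP in the gas phase that comes to -60.4 kcal/mol. For the height itself, the calculation arrives at a barrier in electronic energy above the separated molecules at ωB97X-D/def2-TZVP//B3LYP-D3(BJ)/def2-SVP in the gas phase that comes to 7.1 kcal/mol. Set against that number, the blind forecast of 10.0 kcal/mol for the barrier in electronic energy above the separated molecules at ωB97X-D/def2-TZVP//B3LYP-D3(BJ)/def2-SVP in the gas phase was 2.9 kcal/mol too high.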